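Two bonds have to change in `C/[C:1]([CH3:3])=[CH:10]/[N-:7][N+:6]#[C:8]C1OCCO1>>C[C:1](=[CH2:3])/[CH:10]=[N:7]\[N:6]=[CH:8]\C1OCCO1`: H3-C8 forms and H3-C3 breaks. That line alone is too thin for a sceptic, so the drawing needs reading atom by atom. C3 is a methyl carbon on C1, and C1 carries a second methyl group and a double bond to C10. C10 is joined to N7, which bears the formal negative charge. N6 bears the formal positive charge and a triple bond to C8, and C8 carries a five-membered ring with two oxygens. In the product the former H3 stands on C8, C3-C1 rises to a double bond, C10-N7 rises to a double bond, N6-C8 drops to a double bond and C1-C10 drops to a single bond. The saddle point and the minima on both sides were optimised at B3LYP-D3(BJ)/def2-SVP, and each other level below is a single point on those structures.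

As drawn, from left to right, this step is a [1,6] shift of hydrogen from a methyl group, cis to the dipole on the far carbon of the vinyl group, to the nitrile carbon of an N-vinyl nitrile imine, giving an azine. This shift is one of two rival steps of this nitrile imine, and this calculation does not show it to beat the other, ring closure to a 4H-pyrazole.

Those structures leave questions open. How high is the saddle point over the reactant? How much energy separates reactant and product? And how far do those two numbers differ from one level to the next? To read any number, the convention comes next: unless the sentence names something else, read every energy as electronic energy at B3LYP-D3(BJ)/def2-SVP in the gas phase and every barrier as measured from the reactant at its lowest located minimum.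

What does the geometry's own level say about the barrier? The calculation gives a barrier of 25.7 kcal/mol above the reactant at its lowest located minimum, in electronic energy at B3LYP-D3(BJ)/def2-SVP in the gas phase. And how does the product stand against the reactant? The optimised minima carry a reaction energy of -18.3 kcal/mol between the reactant and the product, each at its lowest located minimum, in electronic energy at B3LYP-D3(BJ)/def2-SVP in the gas phase.

One level gives one number, and the sceptic asks for another. The next level changes both the functional and the basis set. What barrier comes out there? On those geometries the calculation returns a barrier of 25.9 kcal/mol above the reactant at its lowest located minimum, in electronic energy at PBE0-D3(BJ)/def2-TZVP//B3LYP-D3(BJ)/def2-SVP in the gas phase. What of the two minima? Between them stands a reaction energy of -17.3 kcal/mol between the reactant and the product, each at its lowest located minimum, in electronic energy at PBE0-D3(BJ)/def2-TZVP//B3LYP-D3(BJ)/def2-SVP in the gas phase. What separates the two barrier values? Going from B3LYP-D3(BJ)/def2-SVP to PBE0-D3(BJ)/def2-TZVP//B3LYP-D3(BJ)/def2-SVP, in electronic energy in the gas phase, moves the barrier, counted from the reactant at its lowest located minimum, by 0.2 kcal/mol: the two values count as about the same.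

A third level keeps the basis set of the second and changes the functional. What barrier comes out here? On the same geometries the calculation arrives at a barrier of 27.5 kcal/mol above the reactant at its lowest located minimum, in electronic energy at ωB97M-V/def2-TZVP//B3LYP-D3(BJ)/def2-SVP in the gas phase. For the two minima, the figure is a reaction energy of -23.6 kcal/mol between the reactant and the product, each at its lowest located minimum, in electronic energy at ωB97M-V/def2-TZVP//B3LYP-D3(BJ)/def2-SVP in the gas phase. And what separates this barrier from the one at the geometry's own level? Going from B3LYP-D3(BJ)/def2-SVP to ωB97M-V/def2-TZVP//B3LYP-D3(BJ)/def2-SVP, in electronic energy in the gas phase, raises the barrier, counted from the reactant at its lowest located minimum, by 1.8 kcal/mol.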